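When someone quotes "the barrier" of a reaction, which number do they actually mean?

Let us take one case. Two new bonds have to be made in `C/[N+:8]([O-:9])=[CH:2]/c1cccs1.COC(=O)OC[C:1]#[CH:3]>>COC(=O)OC[C:1]1=[CH:3][O:9][N:8](C)[C@@H:2]1c1cccs1`: C2-C1 and O9-C3. C2-N8 drops to a single bond. C1-C3 is drawn as a triple bond on the left and as a double bond in the product. The atoms C1, C3, O9, N8 and C2 close a ring of five atoms, with the thiophene ring on C2, the methyl group on N8 and the carbonate side chain on C1.

The step drawn here, read from left to right, is a 1,3-dipolar cycloaddition of a nitrone to an alkyne.

Your question now splits into three. How high is the saddle point of this step? What happens to the number when the kind of energy changes? And what happens when the level of theory changes?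

We need a convention to begin with: energies are given in electronic energy at ωB97M-V/def2-TZVP//B3LYP-D3(BJ)/def2-SVP in the gas phase, unless something else is named, and a barrier is counted from the complex of the two partners. For this saddle point the calculation gives a barrier in electronic energy above the complex of the two partners at ωB97M-V/def2-TZVP//B3LYP-D3(BJ)/def2-SVP in the gas phase that comes to 22.7 kcal/mol.

Now move through the kinds of energy one at a time. With the zero-point energy included, the step has a barrier in electronic energy with zero-point energy above the complex of the two partners at ωB97M-V/def2-TZVP//B3LYP-D3(BJ)/def2-SVP in the gas phase that comes to 23.0 kcal/mol. Going from electronic energy to electronic energy with zero-point energy at B3LYP-D3(BJ)/def2-SVP in the gas phase moves the barrier, counted from the complex of the two partners, by 0.3 kcal/mol, which counts as about the same.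

The enthalpy of activation is the heat content of the saddle point minus that of the starting complex, with the thermal motion of the molecules included alongside the electronic energy. Here the step has a barrier in enthalpy above the complex of the two partners at ωB97M-V/def2-TZVP//B3LYP-D3(BJ)/def2-SVP in the gas phase that comes to 22.0 kcal/mol. Going from electronic energy to enthalpy at B3LYP-D3(BJ)/def2-SVP in the gas phase moves the barrier, counted from the complex of the two partners, by 0.7 kcal/mol, which counts as about the same.

Then comes free energy, where the harmonic treatment gives a barrier in free energy (harmonic, 1 atm) above the complex of the two partners at ωB97M-V/def2-TZVP//B3LYP-D3(BJ)/def2-SVP in the gas phase that comes to 25.1 kcal/mol. Going from electronic energy to free energy (harmonic, 1 atm) at B3LYP-D3(BJ)/def2-SVP in the gas phase raises the barrier, counted from the complex of the two partners, by 2.4 kcal/mol.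

Handling the low modes by Grimme's treatment leads to a barrier in free energy (low modes after Grimme, 1 atm) above the complex of the two partners at ωB97M-V/def2-TZVP//B3LYP-D3(BJ)/def2-SVP in the gas phase that comes to 24.4 kcal/mol. Going from electronic energy to free energy (low modes after Grimme, 1 atm) at B3LYP-D3(BJ)/def2-SVP in the gas phase raises the barrier, counted from the complex of the two partners, by 1.7 kcal/mol.

The standard state is the last switch. With the new standard state, the harmonic treatment gives a barrier in free energy (harmonic, 1 M) above the complex of the two partners at ωB97M-V/def2-TZVP//B3LYP-D3(BJ)/def2-SVP in the gas phase that comes to 25.1 kcal/mol. The treatment of the low modes gives a barrier in free energy (low modes after Grimme, 1 M) above the complex of the two partners at ωB97M-V/def2-TZVP//B3LYP-D3(BJ)/def2-SVP in the gas phase that comes to 24.4 kcal/mol.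

Now for your third question, where the geometries stay and the level of theory varies. Keeping the structures of the saddle point and of the minima on both sides as B3LYP-D3(BJ)/def2-SVP gave them, the barrier in electronic energy above the complex of the two partners in the gas phase is 20.2 kcal/mol at B3LYP-D3(BJ)/def2-SVP, 19.1 kcal/mol at B3LYP-D3(BJ)/6-31G(d), 20.4 kcal/mol at M06-2X/6-31G(d) and 22.7 kcal/mol at ωB97M-V/def2-TZVP. Set against B3LYP-D3(BJ)/def2-SVP, M06-2X/6-31G(d)//B3LYP-D3(BJ)/def2-SVP moves the barrier, counted from the complex of the two partners, by 0.2 kcal/mol, which counts as about the same, both in electronic energy in the gas phase.

Where does the step lead, once the ring has closed?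

The step has a reaction energy in electronic energy between the minima at the two ends of the path at ωB97M-V/def2-TZVP//B3LYP-D3(BJ)/def2-SVP in the gas phase that comes to -38.8 kcal/mol. The path also shows a reaction energy in electronic energy between the minima at the two ends of the path at B3LYP-D3(BJ)/def2-SVP in the gas phase that comes to -35.1 kcal/mol.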